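What can anyone know of this step before any calculation? The forecaster could see the structures, the bonds that change and the level, and it could see no number of the calculation. The step as drawn is `CC(=O)OC[C@:6]1(C(F)(F)F)[CH2:1][C:2](=O)[O:4]1>>CC(=O)OC[C:6](C(F)(F)F)=[O:4].O=[C:2]=[CH2:1]`. As drawn, from left to right, this step is a [2+2] cycloreversion of a beta-lactone to a ketene and a carbonyl compound.

The drawing itself answers the plain questions. The lactone ring has four atoms: C6, C1, C2 and O4. C6 bears the trifluoromethyl group and the acetoxymethyl group, and C2 bears the carbonyl oxygen. C1-C6 and O4-C2 break. C1-C2 rises to a double bond in the ketene, and C6-O4 rises to a double bond in the carbonyl product.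

What might be inferred from that alone? The forecaster reasoned that C1 could carry enolate-like negative charge and that C6 could carry oxocarbenium-like positive charge. The forecaster expected C1-C6 to stretch farther than O4-C2 for that reason. The forecaster thought that O4-C2 would stay short because of partial double-bond character from conjugation in the ester. The forecaster reasoned that a ketene and a fluorinated carbonyl would be hard to generate, and it judged the barrier from that cost. The forecaster concluded that the transition state would be central.

Is there a single saddle point between the two sides? The optimised saddle point has a single imaginary frequency of 561i cm-1, and the path runs in one stage.

Next come the distances, each from its starting value. How long is the carbon-carbon ring bond in the lactone? The path opens with a C1-C6 distance of 1.54 Å at the reactant end of the path. And where has it got to at the saddle point? The calculation reaches a C1-C6 distance of 1.84 Å at the transition state. The forecast of 2.15 Å for C1-C6 came out 0.31 Å too long.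

The same two questions go to the other ring bond. The path opens with an O4-C2 distance of 1.39 Å at the reactant end of the path. The saddle point carries an O4-C2 distance of 2.27 Å at the transition state. The forecast of 1.85 Å for O4-C2 came out 0.42 Å too short.

What do the climb and the products cost? Barriers are counted from the reactant at its lowest located minimum; unless something else is named they are given in electronic energy, in the gas phase, at ωB97M-V/def2-TZVP//B3LYP-D3(BJ)/def2-SVP. For the two fragments set against the lactone, the calculation arrives at a reaction energy in electronic energy between the separate, relaxed molecules of the two sides at ωB97M-V/def2-TZVP//B3LYP-D3(BJ)/def2-SVP in the gas phase that comes to 36.0 kcal/mol. Does the medium change the climb? Going from the gas phase to a conductor-like polarizable continuum model of acetonitrile at B3LYP-D3(BJ)/def2-SVP, in electronic energy, lowers the barrier, counted from the reactant at its lowest located minimum, by 1.8 kcal/mol. And toluene? Going from the gas phase to a conductor-like polarizable continuum model of toluene at B3LYP-D3(BJ)/def2-SVP, in electronic energy, moves the barrier, counted from the reactant at its lowest located minimum, by 1.0 kcal/mol, which counts as about the same. What about the choice of method? Keeping the structures of the saddle point and of the minima on both sides as B3LYP-D3(BJ)/def2-SVP gave them, the barrier in electronic energy above the reactant at its lowest located minimum in the gas phase is 54.5 kcal/mol at B3LYP-D3(BJ)/def2-SVP, 49.5 kcal/mol at B3LYP-D3(BJ)/def2-TZVP, 55.1 kcal/mol at ωB97X-D/6-311+G(d,p), 55.7 kcal/mol at ωB97X-D/def2-TZVP and 54.3 kcal/mol at ωB97M-V/def2-TZVP. The blind forecast of 55.0 kcal/mol for the barrier in electronic energy above the reactant at its lowest located minimum at ωB97M-V/def2-TZVP//B3LYP-D3(BJ)/def2-SVP in the gas phase came out 0.7 kcal/mol too high, which counts as a hit.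

How far along is each bond at the top of the climb? By bond order is meant the Wiberg bond order in the IAO basis, by charge the IAO charge, at B3LYP-D3(BJ)/def2-SVP. The two breaking bonds come next: the saddle point has C1-C6 with a bond order of 0.56 at the transition state and O4-C2 with a bond order of 0.17. On the side of the ketene and the carbonyl, the same structure has C1-C2 with a bond order of 1.28 and C6-O4 with a bond order of 1.35. C1-C6 has covered 43% of the way to its product bond order, and O4-C2 has covered 83% of the way to its product bond order. How is the motion itself shared? Of the stretching of the two breaking bonds in the imaginary mode, C1-C6 makes up 52%. And the sequence of events? Along the path O4-C2 changes before C1-C6, and the structure has a synchronicity of 0.68 at the transition state. What of the transition state as a whole? On average the two breaking bonds stand at 63% of their change in bond order at the transition state. The blind forecast that the transition state would be central does not hold: the transition state is late.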